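The question: in the step `O=[N+]([O-])c1ccc([C:7](=[CH2:1])/[CH:8]=[CH:9]\[CH:11]=[CH:6]/[CH3:2])cc1>>O=[N+]([O-])c1ccc(/[C:7]([CH3:1])=[CH:8]/[CH:9]=[CH:11]\[CH:6]=[CH2:2])cc1`, which bonds have to be made and broken, and how high is its barrier? H2-C1 has to form and H2-C2 has to break. As drawn, from left to right, this step is a [1,7]-sigmatropic hydrogen shift.

The reactant is an open chain of seven carbons, running C1, C7, C8, C9, C11, C6, C2, joined at C7 to a benzene ring. That ring carries a nitro group para to C7, with a formal plus charge on nitrogen and a formal minus charge on one oxygen. The chain holds three double bonds, C7-C1, C9-C8 and C6-C11, and the single bonds C8-C7 and C11-C9 link them. C1 is a methylene end with two hydrogens. C2 is a methyl end with three hydrogens, and H2 is one of these. C7 bears the nitrophenyl group and no hydrogen, while C8, C9, C11 and C6 bear one hydrogen each. The chain carbons on either side of C9-C8 are drawn cis, and those on either side of C6-C11 are drawn cis as well.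

H2 passes from C2 to C1, the opposite end of the chain. C2-C6 rises to a double bond, and so do C11-C9 and C8-C7. C6-C11 drops to a single bond, and so do C9-C8 and C7-C1. The product has a methyl group at C1 that holds H2 and a methylene end at C2. Its new C11-C9 double bond is drawn cis, and across its new C8-C7 double bond the nitrophenyl group and C9 are drawn trans.

On geometries from B3LYP-D3(BJ)/def2-SVP throughout: electronic energies in the gas phase, with barriers from the reactant at its lowest located minimum. -1.0 kcal/mol: by so much this step's barrier moves from B3LYP/def2-SVP, 20.6 kcal/mol, to B3LYP-D3(BJ)/def2-SVP, 19.6 kcal/mol. Over 151 steps of the class, computed alike, that change has a median of -2.3 kcal/mol; its middle eight tenths run from -5.0 kcal/mol to -0.9 kcal/mol: this step lies inside that span. For a next step of this class computed alike: add the class's median to the barrier at B3LYP/def2-SVP and allow for 2.7 kcal/mol: so near the sum came to the barrier at B3LYP-D3(BJ)/def2-SVP in eight of ten or more of these steps. Held against this step: the sum, 18.3 kcal/mol, lies 1.3 kcal/mol from the barrier at B3LYP-D3(BJ)/def2-SVP, 19.6 kcal/mol: inside the allowance.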